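`[CH:2]#[N+:1][NH-:9].COC[C:5](C(=O)OC)=[CH2:3]`

The ring where everything happens has five atoms: C2, N1, N9, C3 and C5, in that order, with C5 closing back onto C2. Three of them come from `[CH:2]#[N+:1][NH-:9]` and two from `COC[C:5](C(=O)OC)=[CH2:3]`. The whole reaction, for later reference: `[CH:2]#[N+:1][NH-:9].COC[C:5](C(=O)OC)=[CH2:3]>>COC[C@:5]1(C(=O)OC)[CH:2]=[N:1][NH:9][CH2:3]1`.

The three-atom piece is an open chain. C2 is its carbon end: it carries one hydrogen and is triply bonded to N1. N1 carries the formal positive charge and is singly bonded to N9. N9 is the nitrogen end, with one hydrogen and the formal negative charge. Those two hydrogens are the only substituents on the chain.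

In the other molecule, the reacting atoms are the two carbons of the double bond between C5 and C3. C3 is a bare methylene end with two hydrogens. C5 has no hydrogen and holds two groups: a methoxymethyl group, attached through its methylene carbon, and a methyl ester, attached through its carbonyl carbon.

In the same step, C2-C5 forms, joining the carbon end of the chain to the substituted carbon, and N9-C3 forms, joining the nitrogen end to the methylene end. C2-N1 goes from a triple to a double bond, and C5-C3 drops to a single bond. No atom leaves: the product holds every atom of the two reactants.

That product is `COC[C@:5]1(C(=O)OC)[CH:2]=[N:1][NH:9][CH2:3]1`, a five-membered ring with two adjacent nitrogens and no formal charges. C2 keeps its hydrogen, N1 has none, and N9 keeps its hydrogen. C3 is a ring methylene between N9 and C5. C5 is a quaternary ring carbon bonded to C2 and C3, and it still holds the methoxymethyl group and the methyl ester, so both groups end up on the same ring atom, drawn as a single stereocentre.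

For this reaction's class there is a card, counted over 33 reactions that we computed ourselves; as drawn, each is a 1,3-dipolar cycloaddition of a nitrile imine to an alkene, and each has a path that joins its two ends; all of them are computed here along the path that bonds the substituted carbon of the alkene to the carbon end of the dipole, and pair a nitrile imine with a 1,1-disubstituted alkene, allene, a doubly activated cyclic alkene or a doubly activated open-chain alkene. Energies are electronic energies at ωB97M-V/def2-TZVP//B3LYP-D3(BJ)/def2-SVP in the gas phase; a barrier counts from the separated molecules. From 3.4 kcal/mol to 11.7 kcal/mol run the middle eight tenths of the card's barriers; the median of all is 7.8 kcal/mol. As an estimate for a member left out, the median of the others has a mean absolute error of 3.2 kcal/mol; for 39% of the members it lies within two kcal/mol. Left out in its turn, this reaction is given 8.0 kcal/mol. Computed for this reaction itself, the barrier is 5.3 kcal/mol. Against the card's middle eight tenths this barrier lies inside the span. The estimate missed by 2.7 kcal/mol, too high; that is about as large as the card's mean error of 3.2 kcal/mol. At the saddle point, C2-C5 measures 2.29 Å to 2.45 Å in eight of ten of the card's reactions, 2.34 Å by the card's estimate and 2.41 Å in the calculation; N9-C3 measures 2.18 Å to 2.43 Å in eight of ten of the card's reactions, 2.36 Å by the card's estimate and 2.27 Å in the calculation. By how far its bonds have changed, this is an early transition state.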